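`C[CH:3](C)[C@H:7](N)[CH2:2][O:4]O`

The bonds to be made and broken join the labelled atoms C2, C3, C7 and O4 of `C[CH:3](C)[C@H:7](N)[CH2:2][O:4]O>>C[CH:3](C)[CH2:2][C@H:7](N)[O:4]O`. The steps classed with this one are steps that start from one molecule, taken from two public data sets and computed anew; they share one pattern of bonds with it: a carbon-carbon bond forms, a carbon-oxygen bond forms, a carbon-carbon bond breaks and a carbon-oxygen bond breaks. The sorting looks at the changing bonds and at which of them share an atom, at nothing beyond in the molecule; the members hold up to 10 non-hydrogen atoms.

In this step C3-C2 and C7-O4 form, while C7-C3 and C2-O4 break. The reactant is a neutral molecule that holds an amino group and a hydroperoxy group on a chain running through C3, C7 and C2. C3 is the methine carbon of an isopropyl group, bearing two methyl groups and a hydrogen, and it is joined to C7. C7 bears the amino group and a hydrogen, is drawn as a stereocentre, and links C3 to C2. C2 is a methylene carbon that carries O4, and O4 is bonded to a terminal oxygen with its hydrogen. At the saddle point the reacting atoms C3, C2, O4 and C7 form a ring of four atoms. What is new in the product is the pair of bonds C3-C2 and C7-O4: the methylene carbon C2 now bears the isopropyl group, and C7 now bears the amino group and the hydroperoxy group on the same carbon.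

On geometries from B3LYP-D3(BJ)/def2-SVP throughout: electronic energies in the gas phase, with barriers from the minimum at the reactant end of the path. This step's barrier is 85.0 kcal/mol at B3LYP-D3(BJ)/def2-SVP and 90.8 kcal/mol at ωB97M-V/def2-TZVP: it moves by +5.8 kcal/mol. Over 95 steps of the class, computed alike, that change has a median of +4.9 kcal/mol; its middle eight tenths run from +1.5 kcal/mol to +8.1 kcal/mol: this step lies inside that span. To estimate the barrier at ωB97M-V/def2-TZVP of a next step computed alike, take its barrier at B3LYP-D3(BJ)/def2-SVP, add the median of the class and keep 3.4 kcal/mol as allowance; eight of ten or more of the counted steps lay inside. Left as it stands, this step's 85.0 kcal/mol at B3LYP-D3(BJ)/def2-SVP lies 5.8 kcal/mol from its barrier at ωB97M-V/def2-TZVP; the class's median added gives a sum of 89.9 kcal/mol, 0.9 kcal/mol away: within the allowance. The 95 steps counted include this step.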